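Structures come first, so I read them. The reaction as drawn is `C/[N+:7]([O-:4])=[CH:1]/c1ccccc1Cl.FC(F)(F)C[C:5]#[CH:6]>>C[N:7]1[O:4][CH:6]=[C:5](CC(F)(F)F)[C@@H:1]1c1ccccc1Cl`. On the left sits a nitrone. C1 carries one hydrogen and an ortho-chlorophenyl ring. N7 is doubly bonded to C1 and carries a methyl group. N7 also carries O4. The formal charges sit right there: plus on N7, minus on O4. The other molecule is a terminal alkyne. C6 carries one hydrogen. C5 carries a methylene group, and that methylene carries the trifluoromethyl group. The step drawn here, read from left to right, is a 1,3-dipolar cycloaddition of a nitrone to an alkyne.

Now I commit to the bond changes. C1-C5 forms. O4-C6 forms. That joins the two molecules at both ends. I walk the new ring on the right-hand side: N7, O4, C6, C5, C1, and back to N7. The product as drawn holds a five-membered ring. C1-N7 drops to a single bond. C5-C6 is triple on the left and double on the right. The methyl group, the aryl ring and the trifluoroethyl chain stay on their atoms.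

The drawing gives me the atoms. For heights and timing I turn to the calculation. Two conventions go down now. By bond order is meant the Wiberg bond order in the IAO basis. Energies are given in electronic energy at B3LYP-D3(BJ)/def2-SVP in the gas phase and a barrier is counted from the complex of the two partners, unless something else is named.

C1-C5 and O4-C6 are the bonds I watch now. 24% of the way along the stretch of the path in which the bonds change, the electronic energy at B3LYP-D3(BJ)/def2-SVP in the gas phase lies 15.6 kcal/mol above the complex of the two partners; C1-C5 measures 2.45 Å (bond order 0.14), O4-C6 measures 2.19 Å (0.19).

Where does the transition state lie? The transition state comes at 42% of the stretch of the path in which the bonds change. How high is the climb to it? The calculation gives a 19.1 kcal/mol barrier at B3LYP-D3(BJ)/def2-SVP in the gas phase, in electronic energy, above the complex of the two partners. Beside it stands a 21.3 kcal/mol barrier at ωB97M-V/def2-TZVP//B3LYP-D3(BJ)/def2-SVP in the gas phase, in electronic energy, above the complex of the two partners.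

How far have the two forming bonds come there? The two forming bonds have made 33% of their change in bond order at the transition state, on average: by that measure (under 40% early, over 60% late) it is early; where it lies on the way, in per cent of the stretch, is another measure. And do C1-C5 and O4-C6 change together or one after the other? Along the path O4-C6 and C1-C5 change together. How do the two stand at the transition state? At the transition state, O4-C6 and C1-C5 are about equally far along. Where is each of them half changed? C1-C5 is half changed at 54% of the stretch of the path in which the bonds change, and O4-C6 is half changed at 54% of that stretch. The path runs in one stage.

I return to C1-C5 and O4-C6 on the other side of the saddle point. 77% of the way along the stretch of the path in which the bonds change, the electronic energy at B3LYP-D3(BJ)/def2-SVP in the gas phase lies 2.6 kcal/mol below the complex of the two partners; C1-C5 measures 1.85 Å (bond order 0.76), O4-C6 measures 1.64 Å (0.83). From the point at 77% of that stretch the energy has 34.1 kcal/mol yet to fall to the minimum at the product end of the path. The step has a -36.7 kcal/mol reaction energy at B3LYP-D3(BJ)/def2-SVP in the gas phase, in electronic energy, between the minima at the two ends of the path.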